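In `Clc1cccc(C[S:7][O:1][CH2:4][C:2]#[CH:5])c1>>Clc1cccc(C[S@:7]([CH:5]=[C:2]=[CH2:4])=[O:1])c1` one bond has to be made, C5-S7, and one has to be broken, C4-O1. The step drawn here, read from left to right, is a [2,3]-sigmatropic rearrangement of a propargylic sulfenate to an allenyl sulfoxide.

What does the reactant hold? It is a single open-chain molecule attached to a benzene ring. The ring has six carbons and bears a chlorine atom and, meta to it, an unlabelled methylene group. That methylene carbon is bonded to S7, and S7 has one other neighbour, O1. O1 is bonded to C4, a methylene carbon with two hydrogens. C4 is bonded to C2, and C2 is joined by a triple bond to C5, the terminal carbon, which carries one hydrogen.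

How are the two ends of the new bond connected? In the reactant, S7 and C5 are linked through the chain of O1, C4 and C2. At the saddle point the reacting atoms S7, O1, C4, C2 and C5 form a ring of five atoms.

Which other bonds change? Three bonds stay in place and change their order. O1-S7 rises to a double bond. C2-C4 rises to a double bond. C5-C2 drops from a triple bond to a double bond.

What is new in the product? S7 now bears a doubly bonded oxygen, the benzylic methylene carbon and C5, and it is drawn with a defined configuration. C5 now carries S7 and one hydrogen, C2 stands between two double bonds, and C4 ends the chain as a methylene carbon.

Both barriers are electronic energies in the gas phase, counted from the reactant at its lowest located minimum, on geometries from B3LYP-D3(BJ)/def2-SVP. +2.1 kcal/mol: by so much this step's barrier moves from B3LYP-D3(BJ)/def2-SVP, 21.8 kcal/mol, to ωB97M-V/def2-TZVP, 23.9 kcal/mol. That move has a median of +1.4 kcal/mol in its class (65 steps computed alike) and runs from 0.0 kcal/mol to +2.8 kcal/mol in eight of ten: this step lies inside that span. A next step of this class computed alike: its barrier at B3LYP-D3(BJ)/def2-SVP plus the class's median, give or take 1.4 kcal/mol, is what to expect at ωB97M-V/def2-TZVP: it held in eight of ten or more of these steps. On this step itself 21.8 kcal/mol with the median added gives 23.2 kcal/mol, 0.7 kcal/mol from the 23.9 kcal/mol at ωB97M-V/def2-TZVP: within that allowance; with nothing added the two barriers lie 2.1 kcal/mol apart; this step is itself among the 65 steps counted.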